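Which bonds have to be made and broken when you read `CC(C)c1cccc[n:3]1.[CH2:7]1[O:8][O:4]1>>CC(C)c1cccc[n+:3]1[O-:8].[CH2:7]=[O:4]`? The step drawn here, read from left to right, is an oxidation of a pyridine at nitrogen to its N-oxide by a dioxirane. N3-O8 forms, and O8-O4 and O8-C7 break. What are the two molecules you start from? One is a pyridine: a six-membered ring of five carbons and the nitrogen N3. An isopropyl group sits on one of the two ring carbons bonded to N3, and the other of those two carbons bears a hydrogen. What does N3 itself carry as drawn? It has two ring neighbours, no hydrogen and no formal charge. The other molecule is a three-membered ring of C7, O8 and O4. C7 is a methylene carbon bearing two hydrogens and bonded to both oxygens, and the two oxygens are bonded to each other. Which oxygen ends up on the nitrogen? It is O8, the atom whose two ring bonds both break. And what remains of the three-membered ring? You are left with C7 and O4, and O4-C7 rises to a double bond, which gives formaldehyde. What does the new N-oxide bear? N3 now bears a formal positive charge, and O8, bonded to N3 alone, bears a formal negative charge. Harmonic frequencies, geometries and energies all come from B3LYP-D3(BJ)/def2-SVP; ideal gases, 1 atm each, 298.15 K; both barriers are heights above the separated molecules; throughout this class two molecules meet at the saddle point. From electronic to Gibbs free energy a barrier adds three changes: zero-point energy, thermal enthalpy, and entropy times minus the temperature. A correction of +11.4 kcal/mol leads from this step's barrier of 7.3 kcal/mol in electronic energy to 18.7 kcal/mol in free energy. The entropy term alone comes to +11.3 kcal/mol: at the saddle point two molecules move as one unit, and free motion has turned into vibration. The class is counted over 33 steps: their median correction is +11.9 kcal/mol, and four in five of them fall between +9.9 kcal/mol and +12.5 kcal/mol; the step told here lies inside that range. Expect a further step's barrier in free energy to be its electronic barrier plus 11.9 kcal/mol, with a margin of 2.0 kcal/mol, as in at least four of five counted steps of the class. On this step the rule predicts 19.2 kcal/mol, the calculation finds 18.7 kcal/mol, 0.5 kcal/mol away, inside the margin.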